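`CC(=O)[CH:8]=[N+:4]=[N-:1].CC(C)OC[C:5]#[CH:2]`

The diazo carbon C8 of `CC(=O)[CH:8]=[N+:4]=[N-:1]` carries an acetyl group and a hydrogen, while the terminal nitrogen N1, bonded to N4, carries no group. The alkyne `CC(C)OC[C:5]#[CH:2]` has two distinct ends: C2 bears a hydrogen, and C5 bears a methylene group linked through an ether oxygen to an isopropyl group. Which alkyne carbon meets C8, and how high is the barrier in each case?

The two molecules can join in two orientations, and each closes a five-membered ring. On the substituted carbon at nitrogen path, drawn as `CC(=O)[CH:8]=[N+:4]=[N-:1].CC(C)OC[C:5]#[CH:2]>>CC(=O)[C@H:8]1[N:4]=[N:1][C:5](COC(C)C)=[CH:2]1`, C8-C2 and N1-C5 form, giving `CC(=O)[C@@H]1C=C(COC(C)C)N=N1`. On the substituted carbon at carbon path, drawn as `CC(=O)[CH:8]=[N+:4]=[N-:1].CC(C)OC[C:5]#[CH:2]>>CC(=O)[C@@H:8]1[N:4]=[N:1][CH:2]=[C:5]1COC(C)C`, C8-C5 and N1-C2 form, giving `CC(=O)[C@@H:8]1[N:4]=[N:1][CH:2]=[C:5]1COC(C)C`. Two bonds form on each path. In both products C8-N4 drops to a single bond, and the triple bond of the alkyne appears as a double bond in the ring. In the product of the substituted carbon at nitrogen path, C2 stands between C8 and C5, and the two groups sit on ring atoms that are not neighbours. In the other product C8 and C5 are joined directly, and the acetyl group and the ether-bearing methylene group sit on adjacent ring atoms.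

From the structures alone, the forecaster reasoned that the acetyl group on C8 and the pendant group on C5 should be kept apart in the forming ring. That would send C5 toward the bare N1. The forecaster thought that C8 and C2 would carry the largest frontier coefficients of their molecules. It reasoned that pairing these two ends would be the better electronic match, which again would send C5 to N1. The forecaster expected that the substituted carbon at nitrogen path would have the lower barrier.

For the energies that now enter, here the level is ωB97M-V/def2-TZVP//B3LYP-D3(BJ)/def2-SVP in the gas phase, energies are told in electronic energy and a barrier is measured from the separated molecules, save where something else is named. The blind forecast that the substituted carbon at nitrogen path would have the lower barrier does not hold: the barrier in electronic energy above the separated molecules at ωB97M-V/def2-TZVP//B3LYP-D3(BJ)/def2-SVP in the gas phase on the substituted carbon at nitrogen path, 16.5 kcal/mol, and that on the substituted carbon at carbon path, 17.2 kcal/mol, are about the same.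

Each path can now be followed to its transition state. In both, the reacting atoms form a ring of five atoms, and both transition states are s-trans at the carbonyl group on C8. For the electronic description that comes next, the bond orders are of Wiberg's kind, in the IAO basis and the charges are IAO charges, at B3LYP-D3(BJ)/def2-SVP. Progress toward the product can be read bond by bond. C8-C2 has covered 32% of the way to its product bond order at the transition state of the substituted carbon at nitrogen path, and N1-C5 has covered 24% of the way to its product bond order. In the other orientation, C8-C5 has covered 29% of the way to its product bond order at the transition state of the substituted carbon at carbon path, and N1-C2 has covered 28% of the way to its product bond order. C8-C5 and N1-C2 are about equally far along at the transition state of the substituted carbon at carbon path. As for the position of the saddle points along the paths, the transition state is early in both paths.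

The two barriers can now be set side by side. The barrier in electronic energy above the separated molecules at ωB97M-V/def2-TZVP//B3LYP-D3(BJ)/def2-SVP in the gas phase of the substituted carbon at carbon path and that of the substituted carbon at nitrogen path lie 0.7 kcal/mol apart, which counts as about the same. On this comparison, the substituted carbon at nitrogen path and the substituted carbon at carbon path lie too close to name a winner. The two products can be compared in turn. The reaction energy in electronic energy between the separate, relaxed molecules of the two sides at ωB97M-V/def2-TZVP//B3LYP-D3(BJ)/def2-SVP in the gas phase on the substituted carbon at nitrogen path, -50.7 kcal/mol, and that on the substituted carbon at carbon path, -51.6 kcal/mol, are about the same.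

What do the transition states themselves show in their charges? The natural place to begin is the carbon that carries the acetyl group. The charge on C8 at the transition state of the substituted carbon at nitrogen path, -0.16 e, and that at the transition state of the substituted carbon at carbon path, -0.18 e, are about the same. The remaining reacting atoms show a charge of -0.08 e on N1 at the transition state of the substituted carbon at nitrogen path, a charge of -0.24 e on C2 and a charge of -0.07 e on C5. In the other orientation, those three atoms carry a charge of -0.06 e on N1 at the transition state of the substituted carbon at carbon path, a charge of -0.06 e on C5 and a charge of -0.24 e on C2.

A second pair of barriers comes from the level used for the geometries. The barrier in electronic energy above the separated molecules at B3LYP-D3(BJ)/def2-SVP in the gas phase on the substituted carbon at nitrogen path, 13.0 kcal/mol, and that on the substituted carbon at carbon path, 12.4 kcal/mol, are about the same.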